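When a five-membered ring gives up its carbonyl carbon and the diene left behind can carry its new double bond in two geometries, what energy separates the two ways out? A sceptic starts with the drawing, since that much can be checked by anyone. The ring of `C[C@@H:8]1[CH:1]=[C:9](c2ccc(Br)cc2)[CH2:3][C:7]1=[O:4]` runs through C8, C1, C9, C3 and C7. C8 carries a methyl group and one hydrogen, C9 carries the bromophenyl ring, C3 is a methylene carbon, and C7 is the carbonyl carbon with O4 on it. C1 and C9 share the double bond of the ring.

Two paths leave from this ring: `C[C@@H:8]1[CH:1]=[C:9](c2ccc(Br)cc2)[CH2:3][C:7]1=[O:4]>>C/[CH:8]=[CH:1]/[C:9](c1ccc(Br)cc1)=[CH2:3].[C-:7]#[O+:4]` for the E-alkene and `C[C@H:8]1[CH:1]=[C:9](c2ccc(Br)cc2)[CH2:3][C:7]1=[O:4]>>C/[CH:8]=[CH:1]\[C:9](c1ccc(Br)cc1)=[CH2:3].[C-:7]#[O+:4]` for the Z-alkene. The paths are drawn from mirror images of the ring, but either enantiomer can take either path. The list of bonds fails to tell them apart. On each path C8-C7 breaks and C3-C7 breaks, and C7 departs with O4 as carbon monoxide. C8-C1 rises to a double bond, C9-C3 rises to a double bond, C7-O4 rises to a triple bond, and C1-C9 drops to a single bond. No new bond joins two separate atoms here; the ring simply comes open and a small molecule leaves. The diene is `[CH2:3]=[C:9](/[CH:1]=[CH:8]/C)c1ccc(Br)cc1` on one path and `[CH2:3]=[C:9](/[CH:1]=[CH:8]\C)c1ccc(Br)cc1` on the other, and the names E-alkene and Z-alkene refer to the geometry at C8-C1.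

The fork therefore lies in a name, and the drawing can go no further. Three things have to be known. How far have the breaking bonds come at each transition state? How high is each barrier, counted from one zero? And what, if anything, sets the two saddle points apart?

A claim on progress needs a measure: the bond orders are of Wiberg's kind, in the IAO basis, at B3LYP-D3(BJ)/def2-SVP. Start with the E-alkene path and the ring bond at the methylene carbon: C3-C7 has covered 54% of the way to its product bond order at the E-alkene transition state. Now the Z-alkene path and the same bond: C3-C7 has covered 60% of the way to its product bond order at the Z-alkene transition state. Does the other breaking bond keep pace on that path? C3-C7 and C8-C7 are about equally far along at the Z-alkene transition state. And where does each saddle point stand between its two ends? The transition state is central in both paths.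

Progress is one matter and height another, and a height means nothing until its convention is stated: energies are given in electronic energy at ωB97M-V/def2-TZVP//B3LYP-D3(BJ)/def2-SVP in the gas phase, unless something else is named, and a barrier is counted from the reactant at its lowest located minimum. With the zero fixed, both saddle points go on one scale: going from the Z-alkene path to the E-alkene path lowers the barrier in electronic energy above the reactant at its lowest located minimum at ωB97M-V/def2-TZVP//B3LYP-D3(BJ)/def2-SVP in the gas phase by 5.4 kcal/mol, from 60.2 kcal/mol to 54.8 kcal/mol. The verdict on the fork comes from that comparison: the E-alkene path is favoured over the Z-alkene path, of the paths computed.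

A gap alone names no source, so the saddle points have to be questioned one measure at a time. Do the two paths part in the overall share of bond change at the saddle point? On that, and on one of the two breaking bonds, the answer is short: the two paths are about the same in the mean share of their change in bond order that the two breaking bonds have made and the share of its change in bond order that C8-C7 has made, all at the transition state. What of the bond at the methylene carbon, set side by side? The share of its change in bond order that C3-C7 has made at the E-alkene transition state, 54%, is smaller than that at the Z-alkene transition state, 60%. How evenly do the two breaking bonds share the change on each path? The synchronicity at the Z-alkene transition state, 1.00, is larger than that at the E-alkene transition state, 0.93.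

The product sides still need checking, with the diene and carbon monoxide apart: the reaction energy in electronic energy between the separate, relaxed molecules of the two sides at ωB97M-V/def2-TZVP//B3LYP-D3(BJ)/def2-SVP in the gas phase on the E-alkene path, 24.7 kcal/mol, is lower than that on the Z-alkene path, 27.1 kcal/mol. One test remains for a doubter, a look at the barriers from the level used for the geometries: the barrier in electronic energy above the reactant at its lowest located minimum at B3LYP-D3(BJ)/def2-SVP in the gas phase on the Z-alkene path, 58.0 kcal/mol, is higher than that on the E-alkene path, 52.9 kcal/mol.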